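Can you walk me through this step, from the two separate molecules to the bridged product?

Gladly, and we start with what the drawing itself tells us. The ring of `COC(=O)[c:9]1[n:3][cH:11][cH:8][n:5][n:2]1` has six atoms, three of them nitrogen. C9 carries the methyl ester group and has N2 and N3 as its ring neighbours. C8 sits opposite C9 in that ring, carries a hydrogen, and has N5 and C11 as its neighbours. N2 is bonded to N5, and N3 is bonded to C11, which also carries a hydrogen. The partner `C/[CH:4]=[CH:1]/C=O` has a double bond between C4 and C1. C4 carries the methyl group and C1 carries the aldehyde group.

The whole step, as drawn, is `COC(=O)[c:9]1[n:3][cH:11][cH:8][n:5][n:2]1.C/[CH:4]=[CH:1]/C=O>>COC(=O)[C@@:9]12[N:3]=[CH:11][C@@H:8]([N:5]=[N:2]1)[C@@H:4](C)[C@@H:1]2C=O`.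

The step drawn here, read from left to right, is a Diels-Alder reaction of an azine with an alkene.

Two bonds form, C9-C1 and C8-C4. So the ring carbon with the ester group joins the alkene carbon with the aldehyde group, and the ring carbon with the hydrogen joins the alkene carbon with the methyl group. In the drawn product, C1-C4 drops to a single bond, N2-N5 and N3-C11 each rise to a double bond, and C9-N2, C9-N3, N5-C8 and C11-C8 drop to single bonds. C9 and C8 are then linked through N3 and C11, through N2 and N5, and through C1 and C4.

The drawing stops there; the energy along the way has to come from the calculation. For the numbers that come, the level is B3LYP-D3(BJ)/def2-SVP in the gas phase and the energies are given in electronic energy, unless something else is named; a barrier is counted from the complex of the two partners. Likewise, by bond order is meant the Wiberg bond order in the IAO basis, by charge the IAO charge.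

Now look at C9-C1 and C8-C4. At 1% of the stretch of the path in which the bonds change the electronic energy at B3LYP-D3(BJ)/def2-SVP in the gas phase is 10.3 kcal/mol above the complex of the two partners, with C9-C1 at 2.68 Å (bond order 0.04), C8-C4 at 2.65 Å (0.05).

Where does the transition state lie? The transition state is reached at 53% of the stretch of the path in which the bonds change.

How high is it? The calculation gives a 24.3 kcal/mol barrier at B3LYP-D3(BJ)/def2-SVP in the gas phase, in electronic energy, above the complex of the two partners. Beside it stands a 24.9 kcal/mol barrier at ωB97M-V/def2-TZVP//B3LYP-D3(BJ)/def2-SVP in the gas phase, in electronic energy, above the complex of the two partners.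

How far have the two forming bonds come at the transition state? The two forming bonds have made 44% of their change in bond order at the transition state, on average: by that measure (under 40% early, over 60% late) it is central; where it lies on the way, in per cent of the stretch, is another measure. The path has a single stage.

Turn again to C9-C1 and C8-C4. At 96% of the stretch of the path in which the bonds change the electronic energy at B3LYP-D3(BJ)/def2-SVP in the gas phase is 4.3 kcal/mol above the complex of the two partners, with C9-C1 at 1.74 Å (bond order 0.81), C8-C4 at 1.60 Å (0.90). At 96% of that stretch the path is not yet at its end: the energy there lies 7.7 kcal/mol above the minimum at the product end of the path. The step has a -3.4 kcal/mol reaction energy at B3LYP-D3(BJ)/def2-SVP in the gas phase, in electronic energy, between the minima at the two ends of the path. For steps of this kind the more reliable ωB97M-V/def2-TZVP puts the reaction energy about 6 kcal/mol lower than B3LYP-D3(BJ)/def2-SVP does, which would make it about -9 kcal/mol for this step.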